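I begin at the reactant end, with the two partners and every bond as drawn. Here is the step: `COC(=O)[CH:8]=[N+:4]=[N-:1].C1CC[C:5](=[S:2])CC1>>COC(=O)[C@@H:8]1[N:4]=[N:1][C:5]2(CCCCC2)[S:2]1`.

The step drawn here, read from left to right, is a 1,3-dipolar cycloaddition of a diazo compound to a thiocarbonyl group.

I take the diazo compound first. C8 carries one hydrogen and the ester group. C8 is double-bonded to N4, and N4 is double-bonded to N1. N4 bears the formal plus charge. N1 bears the formal minus charge and stands at the end of the chain. That chain is my three-atom unit: C8, N4, N1.

Now the other partner. C5 is a member of a six-membered carbon ring. It is double-bonded to S2, and S2 has no other neighbour. The five other ring carbons are methylene groups, and the drawing changes no bond among them.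

Next I match the ends in the product. S2 is bonded to C8. N1 is bonded to C5. So two bonds form: C8-S2 and N1-C5. I write down the rest of the map. C8-N4 drops to a single bond. S2-C5 drops to a single bond. The new ring has five atoms: C8, N4, N1, C5 and S2. C5 belongs to both rings of the product. C8 keeps its hydrogen and its ester group. That map is settled, and I move on to the path.

I fix my conventions now. Unless something else is named, an energy here is an electronic energy at B3LYP-D3(BJ)/def2-SVP in the gas phase and a barrier is counted from the complex of the two partners. Bond orders are Wiberg bond orders in the IAO basis.

I look at the distances C8-S2 and N1-C5. In the calculation, at 2% of the stretch of the path in which the bonds change, the electronic energy at B3LYP-D3(BJ)/def2-SVP in the gas phase is 7.9 kcal/mol above the complex of the two partners, with C8-S2 at 2.85 Å (bond order 0.05), N1-C5 at 2.69 Å (0.06).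

How high is the climb from the complex? The computed climb comes out as a barrier of 16.3 kcal/mol above the complex of the two partners, in electronic energy at B3LYP-D3(BJ)/def2-SVP in the gas phase. Beside it stands a barrier of 17.8 kcal/mol above the complex of the two partners, in electronic energy at ωB97M-V/def2-TZVP//B3LYP-D3(BJ)/def2-SVP in the gas phase.

Where does the transition state lie? 45% of the stretch of the path in which the bonds change lies before the transition state.

How far have the forming bonds come at that point? At the transition state the two forming bonds stand, on average, at 35% of their change in bond order; under 40% counts as early and over 60% as late, so it is early; the per cent of the stretch measures something else, the place on the way.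

I note the shape of the profile. The path runs in one stage.

Then I return to C8-S2 and N1-C5, and to the computed energy there. At 96% of the stretch of the path in which the bonds change, the electronic energy at B3LYP-D3(BJ)/def2-SVP in the gas phase is 9.4 kcal/mol below the complex of the two partners, with C8-S2 at 1.94 Å (bond order 0.90), N1-C5 at 1.58 Å (0.91).

From the point at 96% of that stretch the energy has 5.1 kcal/mol yet to fall to the minimum at the product end of the path. The calculation gives a -14.5 kcal/mol reaction energy between the minima at the two ends of the path, in electronic energy at B3LYP-D3(BJ)/def2-SVP in the gas phase. B3LYP-D3(BJ)/def2-SVP puts this step's reaction energy too high: on the same geometries ωB97M-V/def2-TZVP gives -22.4 kcal/mol.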